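A: Two structures, and the forecaster's first thought was that the two ends should be nearly alike. Here they are as the step is drawn: `COC[C:9](=[O:6])/[CH:5]=[C:7](/C)[O:2][C:4](C)=O>>COC/[C:9]([O:6][C:4](C)=O)=[CH:5]/[C:7](C)=[O:2]`.

B: Read the labels for me. What sits where?

A: In the reactant the acetyl group sits on O2, with C4 as its carbonyl carbon. O2 is attached to C7, which also carries a methyl group. C5 links C7 to C9. C9 carries the methoxymethyl group and holds O6 as its ketone oxygen.

B: And which bonds change?

A: O6-C4 forms and O2-C4 breaks. C9-C5 rises to a double bond, and C7-O2 rises to a double bond. O6-C9 drops to a single bond, and C5-C7 drops to a single bond.

A: The step drawn here, read from left to right, is a 1,5-shift of an acyl group between the two oxygens of an enol ester of a 1,3-dicarbonyl compound.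

B: What did the forecaster build on those two ends?

A: The forecaster reasoned that the substituents on C9 and C7 were the only asymmetry. It argued that the methoxymethyl group should make O6 a slightly weaker nucleophile than the oxygen it replaces. The forecaster concluded that reactant and product should lie close in energy. It expected a saddle point sitting centrally on the path.

B: What geometry did it picture there?

A: The forecaster pictured C4 as roughly tetrahedral at the saddle point. It expected two long partial bonds from C4 to O6 and O2. The forecaster judged that the forming O6-C4 should be marginally longer than the breaking O2-C4.

B: And how hard a climb did it foresee?

A: The forecaster thought that the carbonyl at C4 would have to pyramidalize on the way. It reasoned that a cyclic transfer of this kind should be thermally accessible yet nontrivial.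

B: Now the calculation. How high is the saddle point?

A: First the convention: what follows is electronic energy at ωB97M-V/def2-TZVP on geometries from B3LYP-D3(BJ)/def2-SVP in the gas phase wherever nothing else is named, with each barrier counted from the minimum at the reactant end of the path. The calculation gives a 15.0 kcal/mol barrier in electronic energy above the minimum at the reactant end of the path at ωB97M-V/def2-TZVP//B3LYP-D3(BJ)/def2-SVP in the gas phase. The blind forecast of 28.0 kcal/mol for the barrier in electronic energy above the minimum at the reactant end of the path at ωB97M-V/def2-TZVP//B3LYP-D3(BJ)/def2-SVP in the gas phase was 13.0 kcal/mol too high.

B: Take the bond being made at the saddle point.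

A: The optimised structure has O6-C4 at 1.74 Å at the transition state. The forecast of 1.98 Å for O6-C4 was 0.24 Å too long.

B: And the bond being given up?

A: For that one the computed saddle point has O2-C4 at 1.76 Å. The forecast of 1.93 Å for O2-C4 was 0.17 Å too long. O6-C4 at the transition state, 1.74 Å, and O2-C4, 1.76 Å, are about the same.

B: What do these two bonds measure at the ends of the path?

A: The calculation has O2-C4 at 1.38 Å at the reactant end of the path and O6-C4 at 1.39 Å at the product end of the path.

B: What about the charges on the three atoms of the transfer?

A: A word on terms: the charges are IAO charges and the bond orders are of Wiberg's kind, in the IAO basis, at B3LYP-D3(BJ)/def2-SVP. Oxygen O6 carries -0.43 e on O6 at the reactant end of the path and -0.39 e on O6 at the transition state. Oxygen O2 carries -0.33 e on O2 at the reactant end of the path and -0.39 e on O2 at the transition state. The acetyl carbon carries 0.54 e on C4 at the reactant end of the path and 0.55 e on C4 at the transition state.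

B: How do the bonds of the frame and the transfer stand at the saddle point?

A: The transfer bonds show an O6-C4 bond order of 0.47 and an O2-C4 bond order of 0.46. The two bonds gaining order show a C9-C5 bond order of 1.37 and a C7-O2 bond order of 1.42. The two bonds losing order show an O6-C9 bond order of 1.39 and a C5-C7 bond order of 1.34.

B: How far along the change is that?

A: O6-C4 stands at 48% of its change in bond order, and O2-C4 stands at 54% of its change in bond order. On average the two forming and breaking bonds stand at 51% of their change in bond order. The six bonds together come with a synchronicity of 0.94 at the transition state. The path has a single stage. The blind forecast that the transition state would be central holds: the saddle point is central.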